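`CC(=O)c1ccc(-[n:8]2[n:6][c:1](C)[o:4][c:7]2=O)cc1>>CC(=O)c1ccc([N-:8][N+:6]#[C:1]C)cc1.O=[C:7]=[O:4]`

`COC(=O)C[n:8]1[n:6][c:1](C)[o:4][c:7]1=O>>COC(=O)C[N-:8][N+:6]#[C:1]C.O=[C:7]=[O:4]`

The pair shown is made of two reactions of a single class: from left to right as drawn, a loss of carbon dioxide from a 1,3,4-oxadiazol-2(3H)-one to a nitrile imine each time.

The single change between the two structures is the group on N8: a 4-acetylphenyl group in the 4-acetylphenyl member, a (methoxycarbonyl)methyl group in the (methoxycarbonyl)methyl member. In each member the left-hand side is one molecule built on a five-membered ring. Its ring atoms run N8, N6, C1, O4, C7, and C7 also carries a carbonyl oxygen. The right-hand side is two molecules: an open-chain nitrile imine and carbon dioxide. For both members the same two ring bonds are gone on the right, C1-O4 and N8-C7. The ring is open there, and C7 stands with O4 and the carbonyl oxygen as carbon dioxide. The right-hand side has no new bond between atoms that are unbonded on the left. C1-N6, drawn double on the left, is drawn triple on the right; C7-O4, drawn single on the left, is drawn double on the right. N6 carries a formal positive charge on the right and N8 a formal negative charge. The changed group sits directly on N8, an atom whose bond to C7 breaks: on the left on a ring nitrogen, on the right on the charged end of the chain. In the 4-acetylphenyl member a ring carbon of the phenyl is the atom attached to N8, with the acetyl group further off at the para position; in the (methoxycarbonyl)methyl member it is a methylene carbon, with the ester group next along.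

Two reaction energies within 1.0 kcal/mol of each other are too close to call; otherwise the more negative one is named as the lower; what is compared throughout is the reaction energy at B3LYP-D3(BJ)/def2-SVP in the gas phase; structures are not part of the comparison: reactants and products are those of B3LYP-D3(BJ)/def2-SVP, and so are the harmonic frequencies; right-hand side less left-hand side, taken between the separate, relaxed molecules of the two sides: that is either member's reaction energy; the conditions behind a free energy are an ideal gas at 1 atm for each molecule, and 298.15 K; where one molecule becomes two, vibration is traded for the free motion of a further molecule, and the entropy so gained puts the reaction energy in free energy below the electronic one.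

Taken in electronic energy, the reaction energy is 43.5 kcal/mol in the 4-acetylphenyl member's case and 48.3 kcal/mol in the (methoxycarbonyl)methyl member's, so that the 4-acetylphenyl member lies 4.8 kcal/mol lower.

For the reaction energy in free energy the calculation returns 27.0 kcal/mol for the 4-acetylphenyl member and 32.6 kcal/mol for the (methoxycarbonyl)methyl member: a difference of 5.6 kcal/mol, and the 4-acetylphenyl member lies lower.

Run the (methoxycarbonyl)methyl member's reaction forwards and the 4-acetylphenyl member's backwards, on paper: the energy of that exchange is the (methoxycarbonyl)methyl member's reaction energy less the 4-acetylphenyl member's.

The 4-acetylphenyl member's reaction energy shifts by -16.5 kcal/mol between electronic energy and free energy; the (methoxycarbonyl)methyl member's shifts by -15.7 kcal/mol; that takes the difference from +4.8 kcal/mol to +5.6 kcal/mol: a change of 0.8 kcal/mol.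

For this class the count runs over 86 pairs, which draw on 41 reactions: a reaction energy shifts by 16.4 kcal/mol in the median, a difference by 0.3 kcal/mol (sizes only); eight in ten differences change by 0.7 kcal/mol at most; of 49 pairs with a lower member in electronic energy, that member is still the lower in free energy in 44, the other one in none, and the call is too close in 5; this pair was itself counted.

Given a further pair from this class, the difference in electronic energy is kept as the estimate in free energy, with 0.7 kcal/mol either way covering eight cases out of ten; of the 49 ranked pairs the ranking survives in 44; single reaction energies are shifted at least twice as much, 16.4 kcal/mol against 0.3 kcal/mol in the median; the 0.7 kcal/mol reflects how the differences scatter, not how accurate the harmonic treatment is.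

The rule, applied to this pair, misses by 0.8 kcal/mol, outside the 0.7 kcal/mol allowed; and the 4-acetylphenyl member keeps the lower reaction energy from electronic energy to free energy.

How often such an estimate holds was counted on some computed cases of the class; for further cases it may hold less often.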